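We begin with what the forecaster could see: the two structures, the bonds that change, the level and the medium. It saw no number of the calculation. Let us draw the step on the board: `C[C:7]#[N+:4][CH2-:1].C[C:3](Oc1ccccc1)=[CH2:9]>>C[C:7]1=[N:4][CH2:1][CH2:9][C@:3]1(C)Oc1ccccc1`.

The step drawn here, read from left to right, is a 1,3-dipolar cycloaddition of a nitrile ylide to an alkene.

Partner A is `[CH2-:1][N+:4]#[C:7]C`, which bears C1, N4 and C7, and partner B is `[CH2:9]=[C:3](C)Oc1ccccc1`, which bears C3 and C9.

Let us walk along the atoms. In partner A, C1 is a methylene end, N4 stands between C1 and C7, and C7 carries a methyl group. In partner B, C3 carries a methyl group and a phenoxy group, and C9 is a methylene end. The two bonds that form are C7-C3 and C1-C9. In the same step C3-C9 drops to a single bond and N4-C7 drops to a double bond. We count five atoms in the new ring of the product as drawn.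

Now we stand where the forecaster stood. The forecaster reasoned that partner A should have a very high occupied orbital and should react fastest with electron-poor alkenes. It expected the electron-rich enol ether of partner B to give a poorer orbital match and a relatively higher electronic barrier. The forecaster reasoned that the cost of bringing two molecules together should come on top of that, and it concluded with a figure for the barrier in free energy.

Next came the lengths. The forecaster expected the two forming bonds to differ clearly. It reasoned that C1-C9 should be the shorter contact, joining what it took for the dipole end with the largest orbital coefficient to the unsubstituted methylene carbon, but that premise is probably mistaken, as the HOMO of such a nitrile ylide is usually largest on the nitrile carbon, C7. It expected C7-C3 to be the longer contact, at a carbon bearing a methyl and a phenoxy group and at what it took, on the same premise, for the dipole end with the weaker orbital weight. The forecaster argued that turning a charge-separated dipole and a weak pi system into two strong sigma bonds and a ring should be strongly exothermic, and it concluded that the transition state should lie early.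

Now we turn to the calculation, which locates a saddle point with a single imaginary frequency of 332i cm-1. Along the path the bonds change in one stage.

We take the new bonds one at a time and start from the product, which carries a C7-C3 distance of 1.54 Å at the product end of the path. The optimised saddle point has a C7-C3 distance of 2.33 Å at the transition state. The forecast of 2.60 Å for C7-C3 is 0.27 Å longer than the calculated value.

The other new bond runs the same way on our board, with a C1-C9 distance of 1.54 Å at the product end of the path. At the saddle point we find a C1-C9 distance of 2.56 Å at the transition state. The forecast of 2.20 Å for C1-C9 is 0.36 Å shorter than the calculated value. C1-C9 at the transition state, 2.56 Å, is longer than C7-C3, 2.33 Å. The forecast that C1-C9 would be the shorter contact does not hold.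

Now to the electrons, where the charges are IAO charges and the bond orders are of Wiberg's kind, in the IAO basis, at B3LYP-D3(BJ)/def2-SVP. The saddle point shows C7-C3 with a bond order of 0.23 at the transition state and C1-C9 with a bond order of 0.24. Inside the partners we read C3-C9 with a bond order of 1.64 and C1-N4 with a bond order of 1.44. In terms of progress, C7-C3 has made 25% of its change in bond order, and C1-C9 has made 24% of its change in bond order. C7-C3 and C1-C9 are about equally far along at the transition state. The two forming bonds have made 24% of their change in bond order on average at the transition state. The blind forecast that the transition state would be early holds: the saddle point is early.

What passes between the partners? At the saddle point, partner A has given up 0.14 e of charge at the transition state, and partner B has taken up 0.14 e of charge at the transition state. Among the frontier orbitals, the gap from the HOMO of partner A to the LUMO of partner B at B3LYP-D3(BJ)/def2-SVP, 5.0 eV, is smaller than the gap from the HOMO of partner B to the LUMO of partner A at B3LYP-D3(BJ)/def2-SVP, 6.1 eV.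

That leaves the energies, and here the level is ωB97M-V/def2-TZVP//B3LYP-D3(BJ)/def2-SVP in the gas phase, the energies are given in free energy (harmonic, 1 M) and a barrier is counted from the separated molecules, unless something else is named. Between the two ends of the step lies a -56.2 kcal/mol reaction energy in free energy (harmonic, 1 M) between the separate, relaxed molecules of the two sides at ωB97M-V/def2-TZVP//B3LYP-D3(BJ)/def2-SVP in the gas phase. For the climb to the saddle point, the 11.3 kcal/mol of electronic energy to distort partner A, the 7.8 kcal/mol of electronic energy to distort partner B and the electronic interaction energy of -12.6 kcal/mol between them add up to the barrier of 6.5 kcal/mol in electronic energy above the separated molecules at B3LYP-D3(BJ)/def2-SVP in the gas phase.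

One number remains for our board, and the calculation gives the step a 21.7 kcal/mol barrier in free energy (harmonic, 1 M) above the separated molecules at ωB97M-V/def2-TZVP//B3LYP-D3(BJ)/def2-SVP in the gas phase. The blind forecast of 23.0 kcal/mol for the barrier in free energy (harmonic, 1 M) above the separated molecules at ωB97M-V/def2-TZVP//B3LYP-D3(BJ)/def2-SVP in the gas phase lies 1.3 kcal/mol over the calculated value and counts as a hit.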